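The bonds to be made in `C[N:5]=[N+:3]=[N-:1].C1CC[C:8](=[CH2:4])C1>>C[N:5]1[N:3]=[N:1][C:8]2(CCCC2)[CH2:4]1` are N5-C4 and N1-C8, and no connection between two atoms is severed. As drawn, from left to right, this step is a 1,3-dipolar cycloaddition of an azide to an alkene. The azide is methyl azide, `C[N:5]=[N+:3]=[N-:1]`, a chain of three nitrogen atoms with the methyl group on N5 at one end and N1 bare at the other; N3, in the middle, bears a formal positive charge and N1 a formal negative charge. The alkene is methylenecyclopentane, `C1CC[C:8](=[CH2:4])C1`, a five-membered carbon ring in which C8 carries a double bond to C4 outside the ring. C4 is a methylene end with two hydrogens, and C8 has no hydrogen, its other two bonds running to ring methylene groups. On the product side, `C[N:5]1[N:3]=[N:1][C:8]2(CCCC2)[CH2:4]1`, N5-C4 and N1-C8 join the two molecules into a new ring of five atoms: N5, N3, N1, C8 and C4. N5-N3 drops to a single bond, and C4-C8 drops to a single bond. N3 and N1 stand joined by a double bond in the ring, and the product carries no formal charge. C8 is a spiro atom, shared by the new ring and the cyclopentane ring. N5 bears the methyl group, N3 and C4 as its three neighbours. Each reaction energy is taken between the separate, relaxed molecules of the two sides; all energies are electronic energies in the gas phase; the two levels differ in how the energy is computed, not in the structures: the geometries are those of B3LYP-D3(BJ)/def2-SVP. The reaction energy of this step is -29.6 kcal/mol at B3LYP-D3(BJ)/def2-SVP, -32.8 kcal/mol at ωB97M-V/def2-TZVP, a shift of -3.2 kcal/mol. Among the 636 steps counted for this class, the same change of level shifts the reaction energy by -2.8 kcal/mol in the median, by -3.9 kcal/mol to -1.6 kcal/mol in eight of ten; this step, one of those counted, lies inside that span. For a further step in this class, the reaction energy at ωB97M-V/def2-TZVP is estimated as the one at B3LYP-D3(BJ)/def2-SVP less 2.8 kcal/mol, allowing 1.2 kcal/mol, that span's farthest reach from its median; it is the shift's spread that the margin measures: how near either level comes to the true value is another matter. Worked on this step, -29.6 kcal/mol less 2.8 kcal/mol makes -32.4 kcal/mol; the calculation at ωB97M-V/def2-TZVP has -32.8 kcal/mol, a gap of 0.4 kcal/mol, inside the margin.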